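Start with what the forecaster had on the desk: the structures, the two bonds that break, the level and the medium, and not one number from the calculation. You have the same view, so look at the step as drawn: `O=[C:6]1[O:11][C@@H:5]2[CH:8]=[CH:1][C@@:9]1(F)[C:7](c1ccc(C(F)(F)F)cc1)=[CH:2]2>>O=[C:6]=[O:11].FC(F)(F)c1ccc(-[c:7]2[c:9](F)[cH:1][cH:8][cH:5][cH:2]2)cc1`. The step drawn here, read from left to right, is a retro-Diels-Alder loss of carbon dioxide from the bicyclic adduct of a 2-pyrone and an alkyne.

What can you read off the left-hand side? A six-membered carbon ring runs through C5, C8, C1, C9, C7 and C2, with double bonds at C1-C8 and C7-C2. A bridge of two atoms, C6 and O11, spans that ring from C9 to C5, and C6 carries the carbonyl oxygen. C9 also bears the fluorine, and C7 bears a benzene ring with a trifluoromethyl group on it. On the right stand carbon dioxide and a biaryl, whose fluorinated ring is the old six-membered ring. Two bonds break, C9-C6 and C5-O11.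

So what would someone with only this view say? The forecaster reasoned that the carbon-oxygen bond was the more polar and the weaker of the two. It reasoned that C5 was a plain bridgehead carbon, so that bond should stretch the more. The forecaster argued that the fluorine on C9 would make that carbon reluctant to carry positive character. It judged that the carbonyl group at C6 could help only modestly, so C9-C6 should stay fairly short. The forecaster thought that the aryl group on C7 could take up electron density from the forming ring and lower the barrier somewhat. The forecaster concluded that the product was so much more stable than the reactant that the transition state should come before the midpoint of the path. What did it commit to? It guessed a figure for the barrier and expected a long carbon-oxygen bond not yet severed, a less extended carbon-carbon bond and an early transition state.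

Now open the calculation. How high is the climb? What follows is free energy (harmonic, 1 M) at ωB97M-V/def2-TZVP on geometries from B3LYP-D3(BJ)/def2-SVP in the gas phase wherever nothing else is named, with each barrier counted from the minimum at the reactant end of the path. The calculation gives a barrier of 15.7 kcal/mol in free energy (harmonic, 1 M) above the minimum at the reactant end of the path at ωB97M-V/def2-TZVP//B3LYP-D3(BJ)/def2-SVP in the gas phase. The blind forecast of 27.0 kcal/mol for the barrier in free energy (harmonic, 1 M) above the minimum at the reactant end of the path at ωB97M-V/def2-TZVP//B3LYP-D3(BJ)/def2-SVP in the gas phase lies 11.3 kcal/mol over the calculated value. The step as a whole comes to a -56.1 kcal/mol reaction energy in free energy (harmonic, 1 M) between the minima at the two ends of the path at ωB97M-V/def2-TZVP//B3LYP-D3(BJ)/def2-SVP in the gas phase.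

What does the saddle point itself look like? The optimised structure has a single imaginary frequency of 573i cm-1. Take the carbon-carbon bond, with C9-C6 measuring 1.56 Å at the reactant end of the path and C9-C6 measuring 1.75 Å at the transition state. The forecast of 1.85 Å for C9-C6 is 0.10 Å longer than the calculated value and counts as a hit. The carbon-oxygen bond has C5-O11 measuring 1.47 Å at the reactant end of the path and C5-O11 measuring 1.91 Å at the transition state. The forecast of 2.15 Å for C5-O11 is 0.24 Å longer than the calculated value. And what moves in the imaginary mode? C9-C6 makes up 44% of the stretching of the two breaking bonds in the imaginary mode, and C5-O11 makes up 56% of the stretching of the two breaking bonds in the imaginary mode.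

Distances are one measure, and bond orders are another. The bond orders are of Wiberg's kind, in the IAO basis and the charges are IAO charges, at B3LYP-D3(BJ)/def2-SVP. How do the two breaking bonds compare? The bond order of C9-C6 at the transition state, 0.63, is larger than that of C5-O11, 0.46. The two drawn double bonds of the ring show a C1-C8 bond order of 1.73 at the transition state and a C7-C2 bond order of 1.63. The ring bonds at C5 show a C8-C5 bond order of 1.15 and a C5-C2 bond order of 1.18, and those at C9 show a C9-C1 bond order of 1.08 and a C9-C7 bond order of 1.04. Within the bridge stands an O11-C6 bond order of 1.39.

How far has each breaking bond come? C9-C6 has covered 27% of the way to its product bond order, and C5-O11 has covered 48% of the way to its product bond order. At the transition state, C5-O11 is further along than C9-C6. The two breaking bonds have made 37% of their change in bond order on average at the transition state. Along the path the bonds change in one stage. The blind forecast that the transition state would be early holds: this is an early transition state.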